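In `C[CH:7]([C:4]#N)[C:2](N)=[O:3]` the saturated carbon C7 carries a methyl group, a hydrogen, the cyano carbon C4 and the carbonyl carbon C2. C2 in turn bears an amino group and the doubly bonded oxygen O3. The atoms C7, C2 and O3 make a chain of three, and C4 hangs on one end of it.

What does the product ask for? In `C/[CH:7]=[C:2](/N)[O:3][C:4]#N` the cyano group sits on the oxygen. C4-O3 forms and C7-C4 breaks. C7-C2 rises to a double bond, and C2-O3 drops to a single bond. With C4 bridging between C7 and O3, the reacting atoms form a ring of four atoms at the transition state.

What would one expect from the structures alone? The forecaster reasoned that the bond from C7 to the cyano carbon is strong and would have to stretch before the oxygen could reach C4 across the chain. It thought the amide oxygen a weak partner for a neutral nitrile carbon, and it expected the amino group on C2 and the methyl group on C7 to give no great help. The climb should therefore be costly. The forecaster judged the product to be less stable than the amide, so that the transition state should lie toward the product side. The forecaster pictured a loosening of the cyano group from C7, then a closing onto O3, so that the path would run in two stages with the breaking bond changing ahead of the forming one.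

Two conventions come before any number. For the energies, unless something else is named, an energy here is an electronic energy at B3LYP-D3(BJ)/def2-SVP in the gas phase, and a barrier is counted from the minimum at the reactant end of the path. For the bonds, by bond order is meant the Wiberg bond order in the IAO basis.

Where do C4 and O3 stand near the start of the stretch, and what does the bond from C7 to the cyano carbon look like there? In the calculation, 4% into the stretch of the path in which the bonds change, the electronic energy at B3LYP-D3(BJ)/def2-SVP in the gas phase stands at 33.6 kcal/mol above the minimum at the reactant end of the path; C4-O3 is 2.02 Å long (bond order 0.10), C7-C4 is 1.52 Å long (0.99).

How high is the top? The path's own summit corresponds to a barrier in electronic energy above the minimum at the reactant end of the path at B3LYP-D3(BJ)/def2-SVP in the gas phase that comes to 87.1 kcal/mol. A single-point energy on the same geometries yields a barrier in electronic energy above the minimum at the reactant end of the path at ωB97M-V/def2-TZVP//B3LYP-D3(BJ)/def2-SVP in the gas phase that comes to 88.7 kcal/mol. On the height, the blind forecast of 50.0 kcal/mol for the barrier in electronic energy above the minimum at the reactant end of the path at B3LYP-D3(BJ)/def2-SVP in the gas phase lies 37.1 kcal/mol under the calculated value.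

Where along the bond changes does that summit lie? According to the computed path, the transition state comes at 62% of the stretch of the path in which the bonds change. The blind forecast that the transition state would be late holds: judged by how far the bond changes have come, the transition state is late.

Past the summit, the thing to look at is again the pair of distances from C4, one to the oxygen and one to C7. There, 77% into the stretch of the path in which the bonds change, the electronic energy at B3LYP-D3(BJ)/def2-SVP in the gas phase stands at 82.0 kcal/mol above the minimum at the reactant end of the path; C4-O3 is 1.38 Å long (bond order 0.97), C7-C4 is 2.12 Å long (0.22).

Does either bond move ahead of the other? The midpoints of the two changes can be set side by side: C4-O3 is half changed at 48% of the stretch of the path in which the bonds change, and C7-C4 is half changed at 58% of that stretch. Now the sequence: the blind forecast that C7-C4 would change before C4-O3 along the path has the numbers leaning against it: they put C4-O3 ahead, though not by enough on every measure for a firm call.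

One question is left, the number of phases in the path. The forecast that the path would run in two stages does not hold: the path has a single stage.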